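`CN1CCN(C(=O)c2cc3c([C:5](C)=[O:3])cccc3[nH]2)CC1.[RuH:1]<-1<-2<-3<-4<-5<-6([N](CC[NH2:6]6)S(c6ccc(cc6)C)(=O)=O)<-[cH]6[cH]5[c]1([cH]4[cH]3[c]26C)C(C)C`

The organic partner is a methyl ketone: C5 carries a methyl group, is doubly bonded to O3, and sits on the carbocyclic ring of a fused aromatic system. The other ring of that system contains a nitrogen with its hydrogen and bears an amide made from a methylated cyclic diamine. This molecule has no bond to the metal in the drawing; it is written as a separate partner of a ruthenium complex, and the atoms that take part are C5 and O3 on this side, with Ru1, H1, N6 and H6 on the other.

The step, as drawn: `CN1CCN(C(=O)c2cc3c([C:5](C)=[O:3])cccc3[nH]2)CC1.[RuH:1]<-1<-2<-3<-4<-5<-6([N](CC[NH2:6]6)S(c6ccc(cc6)C)(=O)=O)<-[cH]6[cH]5[c]1([cH]4[cH]3[c]26C)C(C)C>>CN1CCN(C(=O)c2cc3c([C@@H:5](C)[OH:3])cccc3[nH]2)CC1.[Ru:1]1<-2<-3<-4<-5<-6([N](CC[NH:6]1)S(=O)(=O)c1ccc(C)cc1)<-[c]1(C(C)C)[cH]6[cH]5[c]4(C)[cH]3[cH]21`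

The neural network potential OrbMol v2 gave both geometries and energies. In the starting complex Ru1 bears cymene and a tosylated ethylenediamine. The aromatic ring ligand is held side-on by Ru1, and the diamine forms a chelate ring through N6 and the sulfonylated nitrogen. Ru1 also carries H1 as a hydride, and N6 carries H6 as an amine hydrogen. The step is the reduction of a carbonyl group by a ruthenium hydride and the amine bound beside it. In the drawing C5-H1 and O3-H6 form, and Ru1-H1 and N6-H6 break. After the step C5 holds the former H1, O3, the methyl group and the aromatic system, with a single configuration drawn at that carbon, and O3 belongs to a hydroxyl group. Ru1 keeps its ring ligand and its chelate, and N6 keeps its other hydrogen. This is a single step of the cycle, from a complex treated as already formed.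

The drawing leaves several matters open. Which way round does the ketone meet the complex? The aromatic ring on C5 faces the ring ligand of Ru1, and the opposite arrangement was not computed. Do the hydride and the proton cross in a single passage, or does an intermediate stand between them? The path runs through to the alcohol, and it is less sure that no ion pair, with the hydride alone moved, lies on the way behind a saddle point of its own. In what state do the partners stand at the ends of the path? At the start and at the end the two drawn molecules form one complex. No bond lengths are given for the start and the end, as too few were checked.

How far has each hydrogen travelled at the saddle point? At the saddle point C5-H1 measures 1.25 Å, and at the transition state Ru1-H1 comes to 1.89 Å. O3-H6 is 1.34 Å at the saddle, and N6-H6 is 1.16 Å in the transition state. At the saddle point O3-C5 is 1.33 Å, and Ru1-N6 is 2.09 Å at the transition state. The angle Ru1-H1-C5 measures 143° at the saddle, and at the saddle point the angle N6-H6-O3 comes to 164°. At the transition state the hydride lies nearer to carbon than to the metal but still bridges both, and the proton is on the move.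

What remains is the energy of the path. OrbMol v2 was fitted to ωB97M-V/def2-TZVPD, and a small network trained at that level on similar steps corrected its electronic energies. Zero-point energy is not part of the electronic energies, and a hydrogen moves in this step. Barriers count from the first minimum, in gas-phase electronic energy. The step passes over a barrier that comes to 18.3 kcal/mol. The barrier starts from one arrangement and conformer of the partners, and a lower one may exist. The second minimum sits 6.1 kcal/mol above the first, which leaves a barrier of 12.2 kcal/mol for the way back.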